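In `CCOC(=O)[C@@H]1[C@@H](C)[C@@H:2]2[C:9](=O)[O:6][C@H:4]1[CH:8]=[CH:1]2>>O=[C:9]=[O:6].CCOC(=O)[C@@H]1[C@@H](C)[CH:2]=[CH:1][CH:8]=[CH:4]1`, the ring carbon bonded to C4 bears the ethyl ester group and the ring carbon bonded to C2 bears a methyl group. As drawn, from left to right, this step is a retro-Diels-Alder loss of carbon dioxide from the bicyclic adduct of a 2-pyrone and an alkene. The bridgehead carbons of the reactant are C2 and C4, each bearing one hydrogen. Three two-atom bridges join them. One consists of the two substituted ring carbons, and a second consists of C1 and C8, which share a double bond, with C1 attached to C2 and C8 attached to C4. In the third bridge, C2 is bonded to the carbonyl carbon C9, and C9 is linked through the ring oxygen O6 to C4. The bonds that must break are C2-C9 and C4-O6, and both ends of the third bridge are cut in this way. C9, O6 and the carbonyl oxygen leave as carbon dioxide, `O=[C:9]=[O:6]`, in which O6-C9 rises to a double bond. The six carbons left behind form the cyclohexadiene ring of `CCOC(=O)[C@H]1[CH:4]=[CH:8][CH:1]=[CH:2][C@@H]1C`. In this ring, C2-C1 and C8-C4 rise to double bonds, while C1-C8 drops to a single bond. C2 and C4 are now alkene carbons, each bearing its one hydrogen and no bond to the departed atoms. Both barriers are electronic energies in the gas phase, counted from the reactant at its lowest located minimum, on geometries from B3LYP-D3(BJ)/def2-SVP. -1.9 kcal/mol: by so much this step's barrier moves from B3LYP-D3(BJ)/def2-SVP, 31.1 kcal/mol, to B3LYP-D3(BJ)/def2-TZVP, 29.2 kcal/mol. For that change the class's median is -2.4 kcal/mol over 244 steps computed alike; eight of ten lie between -3.0 kcal/mol and -1.9 kcal/mol; this step lies at the upper edge of that span. Take the barrier at B3LYP-D3(BJ)/def2-SVP of a next step computed alike and add the median of its class; the barrier at B3LYP-D3(BJ)/def2-TZVP should lie within 0.6 kcal/mol of that: eight of ten or more of the counted steps lay inside. Left as it stands, this step's 31.1 kcal/mol at B3LYP-D3(BJ)/def2-SVP lies 1.9 kcal/mol from its barrier at B3LYP-D3(BJ)/def2-TZVP; adding the median gives 28.7 kcal/mol and leaves 0.5 kcal/mol: within the allowance. This step is itself among the 244 steps counted. With the geometries unchanged, a better level, ωB97M-V/def2-TZVP, gives this step a barrier of 38.4 kcal/mol.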